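A: What did the forecaster have in front of it? Only drawings: the reactant `O=[C:3]([NH2:6])[CH2:8][N:9]1C[CH2:2]1`, the two products `C([N:9]=[CH2:8])[CH3:2]` and `O=[C:3]=[NH:6]`, and the list of bonds that change. It had no geometry and no energy.

B: Then read me the drawings before anything else.

A: In the reactant N6 carries H6 and is bonded to C3. C3 is bonded to the methylene carbon C8, C8 to N9, and N9 sits in a three-membered ring with C2. In the products C2-H6 forms, N6-H6 breaks, C3-C8 breaks and N9-C2 breaks. H6, N6, C3, C8, N9 and C2 make a ring of six atoms at the transition state.

B: How did the forecaster get from that to a barrier?

A: The forecaster reasoned that breaking a carbon-carbon bond with only a hydrogen shift in return is costly. It thought that a hydrogen going from nitrogen to carbon moves in an unfavourable direction. Against this, the forecaster argued that opening the small ring should give relief at the transition state and should pull the barrier down. It thought, too, that the amide nitrogen would give up its hydrogen readily because the cumulated product would be stabilised.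

B: And the geometry?

A: The forecaster pictured the hydrogen roughly between N6 and C2, with the new bond to carbon expected to be stretched. It expected the carbon-carbon bond to be elongated but partly bonded. The forecaster reasoned that the ring opening would be felt soon while the carbon-carbon cleavage would come behind, so that the transition state should sit in the middle.

B: Whose numbers do we hold against that?

The data set of Grambow, Pattanaik and Green reports no path followed down from this saddle point; it checked that the motion of the imaginary mode fits the bonds that change. The saddle point and the energies at ωB97X-D3/def2-TZVP are the set's: electronic energies with zero-point energy in the gas phase, each side as the set optimised it, the molecules of a side together as one complex. Ours, at B3LYP-D3(BJ)/def2-SVP on the set's geometries, are the bond orders (Wiberg, IAO basis), the IAO charges and any energy named at that level.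

B: Geometry, then. What does the saddle point look like?

A: The calculation gives lengths of 1.28 Å for C2-H6 and 1.42 Å for N6-H6 and 1.81 Å for C3-C8 and 1.98 Å for N9-C2 at the transition state. For reference, the reactant has C3-C8 at 1.52 Å in the reactant and N9-C2 at 1.45 Å.

B: What do the bond orders say about C3-C8 and N9-C2?

A: On these bonds: the bond order of N9-C2 at the transition state, 0.31, is smaller than that of C3-C8, 0.54. In shares of change, N9-C2 has made 68% of its change in bond order at the transition state, and C3-C8 has made 43% of its change in bond order.

B: And the hydrogen?

A: The calculation finds that C2-H6 has made 57% of its change in bond order, and N6-H6 has made 62% of its change in bond order. Over the whole set, the four forming and breaking bonds have made 57% of their change in bond order on average.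

B: Do the two bonds that become double show it at the saddle point?

A: The calculation gives an N6-C3 bond order of 1.57 and a C8-N9 bond order of 1.39.

B: Any charge shift on the carbon that receives H6?

A: The calculation puts C2 with a charge of -0.17 e in the reactant. At the saddle point it puts C2 with a charge of -0.36 e at the transition state.

B: Now the energies.

A: The calculation gives a barrier above the reactant that comes to 81.0 kcal/mol. It gives a reaction energy that comes to -7.2 kcal/mol. For the way back it gives an 88.1 kcal/mol reverse barrier above the products' complex.

B: Item by item, then. The position of the transition state?

A: On the position: the blind forecast that the transition state would be central holds: the transition state is central.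

B: The new bond to carbon?

A: On C2-H6: the blind forecast of 1.45 Å for C2-H6 at the transition state is 0.17 Å longer than the calculated value.

B: The carbon-carbon bond?

A: On C3-C8: the forecast of 2.05 Å for C3-C8 is 0.24 Å longer than the calculated value.

B: And the height?

A: On the barrier: the blind forecast of 44.0 kcal/mol for the barrier lies 37.0 kcal/mol under the calculated value.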